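`C[C:4](C#N)=[CH2:10].FC(F)(F)[C:6](=[O:8])[O:3][OH:2]`

What does one group on C6, trifluoromethyl or methyl, do to the oxygen transfer onto the alkene `C=C(C)C#N`?

Note to self, the two reactions side by side. Trifluoromethyl member: `C[C:4](C#N)=[CH2:10].FC(F)(F)[C:6](=[O:8])[O:3][OH:2]>>C[C@@:4]1(C#N)[CH2:10][O:2]1.FC(F)(F)[C:6]([OH:8])=[O:3]`. Methyl member: `C[C:4](C#N)=[CH2:10].C[C:6](=[O:8])[O:3][OH:2]>>C[C@@:4]1(C#N)[CH2:10][O:2]1.C[C:6]([OH:8])=[O:3]`. In both, O2 ends up in a ring with C10 and C4: C10-O2 and C4-O2 form, and C10-C4 drops to a single bond. O2 parts from its two old neighbours, so O2-O3 and O2-H2 break, and H2-O8 forms. O3-C6 rises to a double bond and C6-O8 drops to a single bond.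

The change sits on C6 itself. C6 makes and breaks no bond as drawn, yet both of its bonds to oxygen change order, and those two oxygens are O3, which lets go of O2, and O8, which picks up H2. The alkene is the same molecule in both reactions.

Open points. How far apart are the two barriers? Does the change show at O8, directly on C6, or also out at C10-O2 on the alkene side? How do the bonds of each member stand against one another?

Convention for these notes: barriers are counted from the separated molecules; unless something else is named they are given in electronic energy, in the gas phase, at ωB97M-V/def2-TZVP//B3LYP-D3(BJ)/def2-SVP. In the calculation, going from the trifluoromethyl member to the methyl member raises the barrier in electronic energy above the separated molecules at ωB97M-V/def2-TZVP//B3LYP-D3(BJ)/def2-SVP in the gas phase by 5.9 kcal/mol, from 23.7 kcal/mol to 29.6 kcal/mol.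

Now the saddle points, and here the charges are IAO charges and the bond orders are of Wiberg's kind, in the IAO basis, at B3LYP-D3(BJ)/def2-SVP. On their position along the path, the transition state is early in both members. O8 is bonded directly to C6. Start with H2-O8: H2-O8 at the transition state of the trifluoromethyl member, 1.71 Å, is longer than that bond at the transition state of the methyl member, 1.60 Å. On the oxygen itself, the charge on O8 at the transition state of the methyl member, -0.49 e, is more negative than that at the transition state of the trifluoromethyl member, -0.46 e. The hydrogen's two bonds compare like this within each member: at the transition state of the trifluoromethyl member, H2-O8 and O2-H2 are about equally far along, and H2-O8 and O2-H2 are about equally far along at the transition state of the methyl member.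

Next the alkene side. Which of the two new bonds to O2 has come further? At the transition state of the trifluoromethyl member, C10-O2 is further along than C4-O2, and at the transition state of the methyl member, C10-O2 is further along than C4-O2. What about the breaking O2-O3 against C10-O2? At the transition state of the trifluoromethyl member, O2-O3 and C10-O2 are about equally far along, and at the transition state of the methyl member, C10-O2 and O2-O3 are about equally far along. Across the pair, the two members are about the same in the C4-O2 distance, the O2-H2 distance, the O2-O3 distance, the charge on C10, the charge on O2, the charge on H2 and the charge on O3, all at the transition state.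

Then the end of the step: the reaction energy in electronic energy between the separate, relaxed molecules of the two sides at ωB97M-V/def2-TZVP//B3LYP-D3(BJ)/def2-SVP in the gas phase for the trifluoromethyl member, -49.6 kcal/mol, is lower than that for the methyl member, -46.2 kcal/mol. For a second look at the barriers, the barrier in electronic energy above the separated molecules at B3LYP-D3(BJ)/def2-SVP in the gas phase for the methyl member, 16.0 kcal/mol, is higher than that for the trifluoromethyl member, 11.4 kcal/mol.

Back to the saddle points for the bond still open: C10-O2 at the transition state of the trifluoromethyl member, 1.93 Å, is longer than that bond at the transition state of the methyl member, 1.84 Å.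

Does the barrier go along with the C10-O2 distance at the transition state in this pair?

In this pair the lower barrier in electronic energy above the separated molecules at ωB97M-V/def2-TZVP//B3LYP-D3(BJ)/def2-SVP in the gas phase goes with the longer C10-O2 distance at the transition state.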